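Which bonds change in `C[B:1](C)[C@H:7]1[CH:5]=[CH:8][CH:9]=[C:2]1c1ccncc1>>C[B:1](C)[C@@H:5]1[CH:7]=[C:2](c2ccncc2)[CH:9]=[CH:8]1`, and what does the barrier of this step come to in two kinds of calculation?

B1-C5 has to be made and B1-C7 has to be broken; those are the two bonds at boron that change.

The step drawn here, read from left to right, is a [1,5]-sigmatropic shift of a boryl group around a cyclopentadiene ring.

Start with the reactant. Its five-membered carbon ring runs C7, C5, C8, C9, C2 and back to C7. C7 is the saturated ring carbon: it carries B1 and one hydrogen, and its ring neighbours are C5 and C2. B1 carries two methyl groups beside C7, which makes three bonds at boron. The drawn double bonds of the ring are C5-C8 and C9-C2, and the single bonds C7-C5, C8-C9 and C7-C2 complete the ring. C2 carries a pyridine ring, joined through the carbon opposite the pyridine nitrogen. C5, C8 and C9 each carry one hydrogen.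

Now take the changes. Boron passes from C7 to its ring neighbour C5, with both methyl groups still on it. Around the ring, in the same step, C5-C8 drops to a single bond, C8-C9 rises to a double bond, C9-C2 drops to a single bond, and C7-C2 rises to a double bond. In the product `C[B:1](C)[C@H:5]1[CH:8]=[CH:9][C:2](c2ccncc2)=[CH:7]1`, C5 is the saturated ring carbon, bearing B1 and one hydrogen, while C7 bears one hydrogen and C2 still bears the pyridine ring. Boron and the pyridine ring stood on neighbouring ring carbons in the reactant; in the product, C7 lies between them.

Both barriers are electronic energies in the gas phase, counted from the reactant at its lowest located minimum, on geometries from B3LYP-D3(BJ)/def2-SVP. From B3LYP/def2-SVP to B3LYP-D3(BJ)/def2-SVP this step's barrier goes from 4.6 kcal/mol to 5.3 kcal/mol: by +0.7 kcal/mol. Among the 38 steps of its class computed alike the median move is +0.1 kcal/mol; between -0.9 kcal/mol and +0.8 kcal/mol lie eight of ten: this step lies inside that span. Between B3LYP/def2-SVP and B3LYP-D3(BJ)/def2-SVP the class's median move is small, +0.1 kcal/mol: on a next step of this class computed alike it is the allowance that counts: 1.0 kcal/mol around the barrier at B3LYP/def2-SVP with the median added, as in eight of ten or more of these steps. For this step the sum is 4.7 kcal/mol and the barrier at B3LYP-D3(BJ)/def2-SVP 5.3 kcal/mol: 0.6 kcal/mol apart, within the allowance; taken as it is, the barrier at B3LYP/def2-SVP misses that at B3LYP-D3(BJ)/def2-SVP by 0.7 kcal/mol; this step is itself among the 38 steps counted.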